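In `Fc1ccccc1[C:1]#[N+:2][S-:6].C[C:7]#[C:8]CO>>C[c:7]1[s:6][n:2][c:1](-c2ccccc2F)[c:8]1CO`, which bonds have to be made and broken, and how high is the barrier of this step?

C1-C8 and S6-C7 have to be made. These are the two new bonds, and no bond breaks outright: S6 keeps N2 as its neighbour, and each atom keeps the neighbours it starts with. What changes besides is bond order. C1-N2 and C8-C7 are both drawn as triple bonds in the reactants, and neither is drawn triple in the product.

Now place those labels on the two reactants. In the sulfur-bearing reactant, a benzene ring bears a fluorine and, on the neighbouring ring carbon, C1. C1 is triply bonded to N2, N2 carries the formal plus charge, and S6 at the end of the chain carries the formal minus charge. The chain of C1, N2 and S6 therefore has two ends, C1 and S6, and these are the atoms that take up new partners. In the other reactant, C7 and C8 are the two carbons of the triple bond. C7 bears a methyl group and C8 bears a hydroxymethyl group. The two ends of that triple bond differ, so the pairing matters, and the drawn product tells you which it is: S6 joins the methyl-bearing C7, and C1 joins the hydroxymethyl-bearing C8.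

Walk round the product and you meet S6, N2, C1, C8, C7 and then S6 again: a five-membered ring, an isothiazole. Sulfur and nitrogen are neighbours in it, as they are in the sulfur-bearing reactant. The fluorophenyl group stays on C1, the methyl group on C7 and the hydroxymethyl group on C8. No hydrogen changes place. All of this belongs to the same step, so there is one barrier to ask about: how high is it, and how does that number change from one calculation to the next?

Energies are electronic, at B3LYP-D3(BJ)/def2-SVP; the barrier is counted from the complex of the two partners; each number in a solvent rests on single points at the gas-phase geometries and is set against the gas phase; 0.5 kcal/mol or less counts as about the same.

The calculation finds a barrier of 16.1 kcal/mol in the gas phase for this step.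

For acetonitrile, the conductor-like model raises the barrier by 0.9 kcal/mol; SMD raises it by 1.4 kcal/mol.

For toluene, the conductor-like model raises the barrier by 0.4 kcal/mol; SMD raises it by 1.0 kcal/mol: the first counts as about the same as in the gas phase.

In the conductor-like model the barrier comes out about the same in acetonitrile and in toluene: 0.5 kcal/mol apart.

Charges are IAO charges.

The labelled atoms are, as drawn, C1, N2 and S6 of the sulfur-bearing reactant and C7 and C8 of the other one; C1-C8 and S6-C7 form, while C1-N2 and C8-C7 are drawn triple in the reactants and become ring bonds in the product.

Signs aside, the labelled atoms bear about as much charge at the transition state as at the reactant end of the path.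

In every 100 steps computed alike whose labelled atoms bear about as much charge, signs aside, at the transition state, acetonitrile in the conductor-like model lowers the barrier in 46, raises it in 18 and leaves it about the same in 36: this step belongs to the 18 with the higher barrier; in SMD acetonitrile raises this step's barrier.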